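`Fc1cc(F)cc([C:5](=[CH2:6])[N-:4][N+:3]#[C:7]c2ccccc2)c1`

C7-C6, N4-C5, C7-N3 and C5-C6 are the bonds to look at in this drawing: `Fc1cc(F)cc([C:5](=[CH2:6])[N-:4][N+:3]#[C:7]c2ccccc2)c1>>Fc1cc(F)cc([C:5]2=[N:4][N:3]=[C:7](c3ccccc3)[CH2:6]2)c1`. The step drawn here, read from left to right, is a 1,5-electrocyclisation of an N-vinyl nitrile imine. The starting material is a single open-chain molecule carrying two aryl rings, and it is drawn with separated formal charges, minus on N4 and plus on N3. Its vinyl end has C5 double-bonded to the methylene carbon C6, and C5 carries a difluorophenyl ring with its two fluorine atoms meta to C5. At the other end of the chain, N3 is triple-bonded to C7, and C7 carries a plain phenyl ring. The product is a single neutral molecule, built around a five-membered ring that holds two adjacent nitrogen atoms and three carbon atoms. The one new bond to make is C7-C6, which joins the methylene end to the carbon bearing the phenyl ring and closes that ring. Nothing has to be broken outright: no atom leaves, and no link between two atoms is lost. The remaining work is a reshuffling of multiple bonds. C5-C6 drops to a single bond, which leaves C6 as the saturated ring carbon with its two hydrogen atoms. N4-C5 rises to a double bond. C7-N3, triple on the left, is a double bond on the right. The formal minus on N4 and the formal plus on N3 are gone in the product, where the difluorophenyl ring sits on C5 and the phenyl ring on C7, each a ring carbon double-bonded to nitrogen. Both reaction energies are differences between the reactant and the product, each at its lowest located minimum, product side less reactant side; geometries, harmonic frequencies and energies are all computed at B3LYP-D3(BJ)/def2-SVP in the gas phase; the class is one in which one molecule becomes another. This step's reaction energy: -41.4 kcal/mol in electronic energy, -39.8 kcal/mol with zero-point energy; the correction is +1.6 kcal/mol. Every vibration keeps some energy even at absolute zero, its zero-point energy; the number of molecules stays the same, so no free motion is traded for vibration: the correction comes from vibrations that have grown stiffer or softer. Class aside, over 14,077 computed steps in which one molecule becomes another, none larger than 26 non-hydrogen atoms, around a median of 0.0 kcal/mol, four in five of the corrections lie from -0.9 kcal/mol to +1.8 kcal/mol; for any such step of a class not counted here the electronic reaction energy stands as the estimate; margin 1.8 kcal/mol. Within the class, over 133 counted steps, the correction has its median at +1.5 kcal/mol; +1.2 kcal/mol to +1.7 kcal/mol holds four of five; this step lies inside that range. The reaction energy with zero-point energy of a further step of this class is estimated by its electronic reaction energy plus 1.5 kcal/mol, the margin being 0.3 kcal/mol (how far that range reaches from its median); such a margin covers the correction alone and says nothing of how accurate either reaction energy is. Here the rule by the count of molecules leaves -41.4 kcal/mol as it stands, and the calculation gives -39.8 kcal/mol: a gap of 1.6 kcal/mol, inside that rule's margin of 1.8 kcal/mol. The class's rule yields -41.4 kcal/mol plus 1.5 kcal/mol, that is -39.9 kcal/mol, and leaves 0.1 kcal/mol to the computed -39.8 kcal/mol: inside the class's margin of 0.3 kcal/mol; the nearer estimate is the class's. With the geometries unchanged, a better level, ωB97M-V/def2-TZVP, gives this step an electronic reaction energy of -51.8 kcal/mol.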